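For the step `C[C:2](N)=[O:5].C/[N:1]=[CH:8]\C>>C[N:1]1[C@:2](C)(N)[O:5][C@H:8]1C`, what is the barrier in each of two kinds of calculation on one set of geometries, where does the gap between them stand among the steps of its class, and what allowance does that give on a next step of the class? In the drawing, C2 of the amide `C[C:2](N)=[O:5]` carries a methyl group and an amino group besides its double bond to O5, and in the imine `C/[CH:8]=[N:1]\C` N1 carries a methyl group and C8 carries a methyl group and a hydrogen. The steps classed with this one are steps that start from two molecules, taken from a public data set and computed anew; they share one pattern of bonds with it: a carbon-nitrogen bond forms, a carbon-oxygen bond forms, a carbon-nitrogen double bond becomes a single bond and a carbon-oxygen double bond becomes a single bond. Membership goes by the changing bonds and by which of them share an atom, not by what else the molecules bear; the largest member has 9 non-hydrogen atoms.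

Two bonds form: N1-C2, from the imine nitrogen to the amide carbon, and C8-O5, from the amide oxygen to the imine carbon. C2-O5 drops to a single bond, and C8-N1 drops to a single bond. At the saddle point the reacting atoms form a ring of four atoms. The product holds a new four-membered ring in which C2 bears O5, N1, its methyl group and its amino group, C8 bears O5, N1, its methyl group and its hydrogen, and N1 bears C2, C8 and its methyl group.

Electronic energies in the gas phase, barriers from the separated molecules; both levels on geometries from B3LYP-D3(BJ)/def2-SVP. Between B3LYP-D3(BJ)/def2-SVP and ωB97M-V/def2-TZVP this step's barrier moves by +1.3 kcal/mol: from 49.7 kcal/mol to 51.0 kcal/mol. Among the 88 steps of its class computed alike the median move is +1.0 kcal/mol; between -0.4 kcal/mol and +2.4 kcal/mol lie eight of ten: this step lies inside that span. A median move of +1.0 kcal/mol is less than the scatter around it: the allowance counts for more than the median; for a next step computed alike expect the barrier at ωB97M-V/def2-TZVP within 1.4 kcal/mol of its barrier at B3LYP-D3(BJ)/def2-SVP plus the class's median: eight of ten or more of the counted steps lay inside. If nothing is added, this step's barrier at B3LYP-D3(BJ)/def2-SVP is 1.3 kcal/mol off the one at ωB97M-V/def2-TZVP; the sum with the median, 50.7 kcal/mol, is 0.3 kcal/mol off, within the allowance. This step is one of the 88 steps counted.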